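The reaction `CC/[CH:7]=[S+:1]/[O-:9].COC(=O)[C:8]#[C:5]C(F)(F)F>>CC[C@H:7]1[S:1][O:9][C:8](C(=O)OC)=[C:5]1C(F)(F)F` has to make two new bonds, C7-C5 and O9-C8. C7-S1 drops to a single bond and C5-C8 drops to a double bond, while S1-O9 is drawn as a single bond on both sides. No atom is lost from either molecule: everything in the two reactants ends up in the product.

The sulfine supplies three connected atoms: C7, which bears an ethyl group and one hydrogen, S1 in the middle with a positive formal charge, and O9 at the other end with a negative formal charge. The alkyne supplies two atoms: C8, which bears the methyl ester group, and C5, which bears the trifluoromethyl group. Three atoms and two atoms joined end to end close a ring, and the two ends of the sulfine unit, C7 and O9, are the atoms that have to reach the alkyne. As drawn, C7 goes to C5 and O9 goes to C8, so the trifluoromethyl group ends on the ring carbon next to C7 and the ester group on the ring carbon next to O9.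

The product is a five-membered ring running C7, S1, O9, C8, C5 and back to C7, with the carbon-carbon double bond between C8 and C5. C7 keeps its ethyl group and its hydrogen, is bonded to S1 and C5, and is drawn as a stereocentre. S1 has two single bonds, to C7 and O9, and neither S1 nor O9 carries a formal charge in the product. At the saddle point the reacting atoms C7, S1, O9, C8 and C5 form a ring of five atoms, and C7-C5 and O9-C8 belong to the same step. How high is the barrier to that saddle point?

Energies are electronic, at B3LYP-D3(BJ)/def2-SVP; the barrier is counted from the complex of the two partners; each number in a solvent rests on single points at the gas-phase geometries and is set against the gas phase; 0.5 kcal/mol or less counts as about the same. For this step the calculation finds a barrier of 13.9 kcal/mol in the gas phase. For acetonitrile, the conductor-like model lowers the barrier by 0.1 kcal/mol; SMD lowers it by 0.4 kcal/mol: both count as about the same as in the gas phase. For toluene, the conductor-like model lowers the barrier by 0.1 kcal/mol; SMD lowers it by 0.1 kcal/mol: both count as about the same as in the gas phase. Acetonitrile and toluene leave the barrier about where the other does, 0.0 kcal/mol apart, both in the conductor-like model. The charges are IAO charges. The labelled atoms are C7, S1 and O9 of the sulfine and C8 and C5 of the alkyne, and the bonds that change at them are C7-C5, O9-C8, C7-S1, C5-C8 and S1-O9. At the transition state the labelled atoms bear 0.29 e less charge, signs aside, than at the reactant end of the path. In every 100 steps computed alike whose labelled atoms bear over 0.10 e less charge, signs aside, at the transition state, acetonitrile in the conductor-like model lowers the barrier in 31, raises it in 34 and leaves it about the same in 35: this step belongs to the 35 with about the same barrier; in SMD acetonitrile leaves this step's barrier about the same.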